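What sits on the atoms that react in `C[N+:7](C)([CH2:3][C:1](N1CCCC1)=[CH2:4])[O-:8]>>C[N:7](C)[O:8][CH2:4][C:1](N1CCCC1)=[CH2:3]`? On the left, N7 carries two methyl groups, the formally negative oxygen O8 and the methylene C3, and N7 itself bears the formal positive charge. C3 is joined to C1, and C1 holds the nitrogen of a five-membered ring and the terminal methylene C4 through a double bond. On the right, C4-O8 is a new bond and C3-N7 is lost, while C1-C3 rises to a double bond and C4-C1 drops to a single bond.

The step drawn here, read from left to right, is a [2,3]-Meisenheimer rearrangement of an allylic amine oxide.

The saddle point and the minima on both sides were optimised at B3LYP-D3(BJ)/def2-SVP, and each other level here is a single point on those geometries. What has to be known? How high is the barrier at each level, where does the product lie at each level, and how far does each barrier stand from the one at the level of the geometry?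

The setting, unless another is named: electronic energy, B3LYP-D3(BJ)/def2-SVP, the gas phase, with a barrier measured from the reactant at its lowest located minimum.

The starting figure from the calculation is a barrier of 16.4 kcal/mol above the reactant at its lowest located minimum, in electronic energy at B3LYP-D3(BJ)/def2-SVP in the gas phase. Now keep the functional and change the basis set: that single point gives a barrier of 18.5 kcal/mol above the reactant at its lowest located minimum, in electronic energy at B3LYP-D3(BJ)/def2-TZVP//B3LYP-D3(BJ)/def2-SVP in the gas phase. What does another functional give, on two basis sets in turn? The first single point brings a barrier of 28.6 kcal/mol above the reactant at its lowest located minimum, in electronic energy at M06-2X/6-311+G(d,p)//B3LYP-D3(BJ)/def2-SVP in the gas phase. The second brings a barrier of 29.2 kcal/mol above the reactant at its lowest located minimum, in electronic energy at M06-2X/def2-TZVP//B3LYP-D3(BJ)/def2-SVP in the gas phase. Two further levels remain to be asked. One yields a barrier of 27.7 kcal/mol above the reactant at its lowest located minimum, in electronic energy at ωB97M-V/def2-TZVP//B3LYP-D3(BJ)/def2-SVP in the gas phase. The other yields a barrier of 23.1 kcal/mol above the reactant at its lowest located minimum, in electronic energy at ωB97X-D/def2-SVP//B3LYP-D3(BJ)/def2-SVP in the gas phase.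

Where does the product lie? The same levels, in the same order, begin with a -16.5 kcal/mol reaction energy between the reactant and the product, each at its lowest located minimum, in electronic energy at B3LYP-D3(BJ)/def2-SVP in the gas phase. The change of basis set brings a -12.9 kcal/mol reaction energy between the reactant and the product, each at its lowest located minimum, in electronic energy at B3LYP-D3(BJ)/def2-TZVP//B3LYP-D3(BJ)/def2-SVP in the gas phase. The next pair consists of a -13.4 kcal/mol reaction energy between the reactant and the product, each at its lowest located minimum, in electronic energy at M06-2X/6-311+G(d,p)//B3LYP-D3(BJ)/def2-SVP in the gas phase and a -13.2 kcal/mol reaction energy between the reactant and the product, each at its lowest located minimum, in electronic energy at M06-2X/def2-TZVP//B3LYP-D3(BJ)/def2-SVP in the gas phase. The remaining pair consists of a -13.5 kcal/mol reaction energy between the reactant and the product, each at its lowest located minimum, in electronic energy at ωB97M-V/def2-TZVP//B3LYP-D3(BJ)/def2-SVP in the gas phase and a -17.3 kcal/mol reaction energy between the reactant and the product, each at its lowest located minimum, in electronic energy at ωB97X-D/def2-SVP//B3LYP-D3(BJ)/def2-SVP in the gas phase.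

How far, then, does each barrier stand from the starting figure? Take the change of basis set to begin with: from B3LYP-D3(BJ)/def2-SVP to B3LYP-D3(BJ)/def2-TZVP//B3LYP-D3(BJ)/def2-SVP the barrier, counted from the reactant at its lowest located minimum, rises by 2.1 kcal/mol; both barriers are in electronic energy in the gas phase. Next in line, from B3LYP-D3(BJ)/def2-SVP to M06-2X/6-311+G(d,p)//B3LYP-D3(BJ)/def2-SVP the barrier, counted from the reactant at its lowest located minimum, rises by 12.2 kcal/mol; both barriers are in electronic energy in the gas phase. With the other basis set, from B3LYP-D3(BJ)/def2-SVP to M06-2X/def2-TZVP//B3LYP-D3(BJ)/def2-SVP the barrier, counted from the reactant at its lowest located minimum, rises by 12.8 kcal/mol; both barriers are in electronic energy in the gas phase. Then, from B3LYP-D3(BJ)/def2-SVP to ωB97M-V/def2-TZVP//B3LYP-D3(BJ)/def2-SVP the barrier, counted from the reactant at its lowest located minimum, rises by 11.3 kcal/mol; both barriers are in electronic energy in the gas phase. Last, from B3LYP-D3(BJ)/def2-SVP to ωB97X-D/def2-SVP//B3LYP-D3(BJ)/def2-SVP the barrier, counted from the reactant at its lowest located minimum, rises by 6.7 kcal/mol; both barriers are in electronic energy in the gas phase.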